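On seeing the structures, the forecaster thought of the sulfur atom and the peroxide. I write the step down before anything else: `O=CC1(C=O)CC(=[S:6])C1.FC(F)(F)[C:9](=[O:5])[O:1][OH:8]>>O=CC1(C=O)CC(=[S:6]=[O:8])C1.FC(F)(F)[C:9]([OH:5])=[O:1]`.

The step drawn here, read from left to right, is an oxidation of a thiocarbonyl compound at sulfur to a sulfine (a thiocarbonyl oxide) by a peracid.

Partner A is `O=CC1(C=O)CC(=[S:6])C1`, which bears S6, and partner B is `[O:5]=[C:9]([O:1][OH:8])C(F)(F)F`, which bears O1, O5, H8, O8 and C9.

I read the drawing slowly. S6 sits on a carbon of a four-membered ring. The ring carbon across from it carries two aldehyde groups. On the other side, O8 bears H8 and is bonded to O1. O1 is bonded to C9. O5 is the carbonyl oxygen on C9, and the trifluoromethyl group stands on C9 too. Two bonds form: S6-O8 and H8-O5. Two bonds break: O8-H8 and O8-O1. I commit to that list and go on.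

Now the reasoning from the structures alone. The forecaster pictured S6 as a soft, polarizable centre with high-lying lone pairs. It reasoned that S6 would attack O8 along the axis of the O8-O1 bond. The two aldehyde groups were expected to have little influence on the sulfur, since they sit on the remote ring carbon. The forecaster argued that the trifluoromethyl group would make O8 a better electrophile. It also thought that this group would make H8 more acidic, which should lower the cost of the proton shift. The departing fragment was expected to be an excellent leaving group. From all this the forecaster inferred a barrier that should be easy to cross. The peroxide bond was expected to be stretched only moderately at the saddle point. The forecaster assumed that the O8-H8 bond would be barely perturbed there, since the proton transfer should hardly have begun. It concluded that the transition state would be early.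

Now I turn to the calculation. I start with the peroxide bond. The path opens with O8-O1 measuring 1.43 Å at the reactant end of the path. Then comes O8-O1 measuring 1.78 Å at the transition state.

The forecast of 1.80 Å for O8-O1 was 0.02 Å too long, which counts as a hit.

Next I take the bond that holds the proton. The path opens with O8-H8 measuring 1.00 Å at the reactant end of the path. Then comes O8-H8 measuring 0.99 Å at the transition state.

The forecast of 1.01 Å for O8-H8 was 0.02 Å too long, which counts as a hit.

What about the two bonds that form? The bond to sulfur gives S6-O8 measuring 2.23 Å, with S6-O8 measuring 1.53 Å at the product end of the path. The bond to O5 gives H8-O5 measuring 1.81 Å at the transition state, with H8-O5 measuring 1.02 Å at the product end of the path.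

Lengths alone leave me unsure how far each change has gone, so I need another measure. By bond order is meant the Wiberg bond order in the IAO basis, by charge the IAO charge, at B3LYP-D3(BJ)/def2-SVP. I go through the four bonds one at a time. O8-O1 has made 44% of its change in bond order at the transition state. S6-O8 has made 33% of its change in bond order. H8-O5 has made 13% of its change in bond order. O8-H8 has made -2% of its change in bond order. On average the four forming and breaking bonds stand at 22% of their change in bond order.

The blind forecast that the transition state would be early holds: this is an early transition state.

How does the sequence run? Along the path the bonds change in one stage. Along the path O8-O1 changes before O8-H8. Along the path H8-O5 and O8-H8 change together.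

Where has the charge gone by the saddle point? Partner A has given up 0.40 e of charge at the transition state, and partner B has taken up 0.40 e of charge at the transition state. On the sulfur itself I note a charge of 0.00 e on S6 at the reactant end of the path, then a charge of 0.24 e on S6 at the transition state. The orbitals give the same direction of flow: the gap from the HOMO of partner B to the LUMO of partner A at B3LYP-D3(BJ)/def2-SVP, 6.3 eV, is larger than the gap from the HOMO of partner A to the LUMO of partner B at B3LYP-D3(BJ)/def2-SVP, 4.6 eV.

Energies come last, and I need their terms settled. The level is ωB97M-V/def2-TZVP//B3LYP-D3(BJ)/def2-SVP in the gas phase, the energies are given in electronic energy and a barrier is counted from the separated molecules, unless something else is named. What does it cost to bend the two molecules into their saddle-point shapes? The electronic distortion energy of partner B at B3LYP-D3(BJ)/def2-SVP in the gas phase, 20.9 kcal/mol, is larger than that of partner A, 0.3 kcal/mol. Against that cost stands an electronic interaction energy of -21.1 kcal/mol between the two distorted partners at the transition state at B3LYP-D3(BJ)/def2-SVP in the gas phase. I look at the far end of the step next, and it comes with a -49.3 kcal/mol reaction energy at ωB97M-V/def2-TZVP//B3LYP-D3(BJ)/def2-SVP in the gas phase, in electronic energy, between the separate, relaxed molecules of the two sides. One question remains: how high is the climb? The climb comes out as a barrier of 10.7 kcal/mol at ωB97M-V/def2-TZVP//B3LYP-D3(BJ)/def2-SVP in the gas phase, in electronic energy, above the separated molecules.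

The blind forecast of 9.0 kcal/mol for the barrier in electronic energy above the separated molecules at ωB97M-V/def2-TZVP//B3LYP-D3(BJ)/def2-SVP in the gas phase was 1.7 kcal/mol too low, which counts as a hit.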